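`CC(C)OC[C@@:5]1([Cl:3])[N:1]=[N:6]1>>CC(C)OC[C:5][Cl:3].[N:1]#[N:6]`

`FC(F)(F)OC[C@@:5]1([Cl:3])[N:1]=[N:6]1>>FC(F)(F)OC[C:5][Cl:3].[N:1]#[N:6]`

Read from left to right, both reactions drawn here are of one class: each is a loss of dinitrogen from a diazirine to a carbene.

The two starting materials differ at one place: the group on the ether oxygen, an isopropyl group in the isopropoxy member and a trifluoromethyl group in the trifluoromethoxy member. Everything else in the drawings is shared. Each molecule is a three-membered ring of C5, N1 and N6, with a double bond between the two nitrogens. C5 carries two substituents outside the ring: the chlorine Cl3 and a methylene carbon. That methylene carbon is bonded to the ether oxygen, and the oxygen to the changed group. Counting out from C5, the path runs through the methylene carbon and the oxygen to reach that group, which puts it on neither a reacting atom nor a neighbour of one. In both members the same bonds change. C5-N1 breaks and C5-N6 breaks, which opens the ring, and no bond forms. N1 and N6 leave as dinitrogen, with N1-N6 drawn as a triple bond. C5 keeps Cl3 and the methylene carbon and is left with those two bonds as the carbene carbon. The ether chain stays as drawn, with the changed group on its oxygen.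

The numbers compared are electronic energies in the gas phase; both levels are asked on one set of geometries, optimised at B3LYP-D3(BJ)/def2-SVP; two barriers that lie 1.0 kcal/mol or less apart count as too close to call; the zero of both barriers is the reactant at its lowest located minimum.

The barriers at B3LYP/def2-SVP are 35.0 kcal/mol for the isopropoxy member and 32.3 kcal/mol for the trifluoromethoxy member, a gap of 2.7 kcal/mol with the trifluoromethoxy member as the lower.

For the isopropoxy member the barrier at B3LYP-D3(BJ)/def2-SVP is 34.8 kcal/mol, for the trifluoromethoxy member it is 31.8 kcal/mol: the trifluoromethoxy member has the lower one, by 3.0 kcal/mol.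

Between B3LYP/def2-SVP and B3LYP-D3(BJ)/def2-SVP the two barriers move by -0.2 kcal/mol (the isopropoxy member) and -0.5 kcal/mol (the trifluoromethoxy member); the gap between the two, counted as the trifluoromethoxy member's barrier less the isopropoxy member's, changes from -2.7 kcal/mol to -3.0 kcal/mol, by 0.3 kcal/mol.

Taking the counted pairs of the class together, 102 pairs of 78 reactions, a barrier's move has a median size of 0.5 kcal/mol, a gap's move one of 0.4 kcal/mol, and eight of ten gaps move by no more than 0.7 kcal/mol; counted over the 61 pairs whose gap is called at B3LYP/def2-SVP: the same order at B3LYP-D3(BJ)/def2-SVP in 55, the other order in none, too close to call in 6; the count holds this pair too.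

For a further pair of this class, take the gap at B3LYP/def2-SVP as the estimate of the gap at B3LYP-D3(BJ)/def2-SVP, usually to within 0.7 kcal/mol; a single barrier moves further, though by less than twice as much: 0.5 kcal/mol in the median against 0.4 kcal/mol; these numbers leave aside how near either level comes to the truth.

The gap of this pair moves by 0.3 kcal/mol, which lies within the 0.7 kcal/mol of eight in ten; the pair's order holds: the trifluoromethoxy member has the lower barrier at B3LYP/def2-SVP and at B3LYP-D3(BJ)/def2-SVP.

How often such an estimate holds was counted on some computed cases of the class; for further cases it may hold less often.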